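`[CH:4]#[N+:8][NH-:6].CC(=O)N(C)[CH:7]=[CH2:1]`

A single hydrogen sits on C4 and another on N6 at the two ends of the chain in the reaction `[CH:4]#[N+:8][NH-:6].CC(=O)N(C)[CH:7]=[CH2:1]>>CC(=O)N(C)[C@H:7]1[NH:6][N:8]=[CH:4][CH2:1]1`, while C7 of the alkene bears one hydrogen and an amide nitrogen, and C1 beside it is a methylene end. The step drawn here, read from left to right, is a 1,3-dipolar cycloaddition of a nitrile imine to an alkene. The nitrile imine is an open chain of three heavy atoms, C4, N8 and N6. C4 is triply bonded to N8, and N8 is singly bonded to N6; N8 carries a formal positive charge and N6 a formal negative charge. No carbon substituent stands on either end of this chain. In the alkene, C7 is double-bonded to C1. The amide nitrogen on C7 carries a methyl group and an acetyl group. Neither of these two groups takes part in any bond change as drawn. Two bonds form: C4-C1 joins the carbon end of the chain to the methylene end, and N6-C7 joins the nitrogen end of the chain to the carbon that bears the amide nitrogen. C4-N8 drops to a double bond, C1-C7 drops to a single bond, and N8-N6 is drawn as a single bond on both sides of the arrow. At the saddle point the reacting atoms form a ring of five atoms. The product is a neutral ring of five atoms with both formal charges gone: N6 keeps its hydrogen, C4 keeps its hydrogen, C1 is now a ring methylene group, and C7 is a stereocentre bearing hydrogen and the amide nitrogen. Counted from the separated molecules: electronic energies, gas phase, geometries from B3LYP-D3(BJ)/def2-SVP throughout. -1.0 kcal/mol: by so much this step's barrier moves from M06-2X/def2-TZVP, 8.3 kcal/mol, to ωB97M-V/def2-TZVP, 7.3 kcal/mol. That move has a median of -1.2 kcal/mol in its class (173 steps computed alike) and runs from -1.7 kcal/mol to -0.7 kcal/mol in eight of ten: this step lies inside that span. The barrier at M06-2X/def2-TZVP with the class's median added came within 0.5 kcal/mol of the barrier at ωB97M-V/def2-TZVP in eight of ten or more of these steps: allow for as much on a next step of the class. For this step too the sum came within the allowance: 7.1 kcal/mol, 0.2 kcal/mol from its barrier at ωB97M-V/def2-TZVP; with nothing added the two barriers lie 1.0 kcal/mol apart; this step is one of the 173 steps counted.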